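What happens to the atoms of the step `C[CH2:7][NH:6]O.N=[C:9]=[O:5]>>[H]/N=[C:9](/[O:5][CH2:7]C)[NH:6]O`, what barrier does it have in two kinds of calculation, and what allowance does that give for a next step of its class?

N6-C9 and C7-O5 have to be made, C7-N6 has to be broken, and C9-O5 drops to a single bond. Steps of two public data sets, computed anew, with the same pattern of forming, breaking and order-changing bonds between the same elements make up its class.

One reactant is ethylhydroxylamine, `C[CH2:7][NH:6]O`. Its nitrogen, N6, carries three single bonds: one to the methylene carbon C7 of the ethyl group, one to a hydroxyl oxygen and one to hydrogen. Besides N6, C7 carries a methyl group and two hydrogens. The other reactant is isocyanic acid, `N=[C:9]=[O:5]`, a chain of three heavy atoms with C9 in the middle: C9 has a double bond to O5 at one end and a double bond to an unlabelled nitrogen at the other, and that nitrogen bears one hydrogen. O5 is terminal and bears nothing else. Neither molecule has a ring or a formal charge.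

In this step the ethyl group passes from N6 to O5, and N6 takes up C9 as a new partner. N6 keeps its hydrogen and its hydroxyl group, and no hydrogen changes place. At the saddle point the reacting atoms N6, C7, O5 and C9 form a ring of four atoms. What is new in the product, `[H]/N=[C:9](/[O:5][CH2:7]C)[NH:6]O`, is that C9 bears the hydroxyamino nitrogen N6 and the ethoxy oxygen O5 beside its double bond to the unlabelled nitrogen.

On geometries from B3LYP-D3(BJ)/def2-SVP throughout: electronic energies in the gas phase, with barriers from the separated molecules. Between B3LYP/def2-SVP and B3LYP-D3(BJ)/def2-SVP this step's barrier moves by -4.9 kcal/mol: from 68.6 kcal/mol to 63.7 kcal/mol. Among the 121 steps of its class computed alike the median move is -5.4 kcal/mol; between -7.3 kcal/mol and -4.1 kcal/mol lie eight of ten: this step lies inside that span. Add the class's median to a barrier at B3LYP/def2-SVP: in eight of ten or more of these steps the sum lay within 1.9 kcal/mol of the barrier at B3LYP-D3(BJ)/def2-SVP; on a next step of the class allow for as much. For this step too the sum came within the allowance: 63.2 kcal/mol, 0.5 kcal/mol from its barrier at B3LYP-D3(BJ)/def2-SVP; taken as it is, the barrier at B3LYP/def2-SVP misses that at B3LYP-D3(BJ)/def2-SVP by 4.9 kcal/mol; this step is one of the 121 steps counted.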